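`c1cc([C:1]2=[CH:7][CH:4]=[CH:5]C[CH2:8]2)ccn1`

H8-C5 has to form and H8-C8 has to break in the reaction as drawn: `c1cc([C:1]2=[CH:7][CH:4]=[CH:5]C[CH2:8]2)ccn1>>c1cc([C:1]2=[CH:8]C[CH2:5][CH:4]=[CH:7]2)ccn1`. The step drawn here, read from left to right, is a [1,5]-sigmatropic hydrogen shift.

The reactant, `[CH:4]1=[CH:5]C[CH2:8][C:1](c2ccncc2)=[CH:7]1`, is a cyclohexadiene with a pyridine ring as its one substituent. The link runs from C1 of the six-membered carbon ring to the pyridine carbon opposite the nitrogen. C1 is double-bonded to C7, C7 is single-bonded to C4, and C4 is double-bonded to C5, so the diene runs C1, C7, C4, C5, with the pyridine ring on one of its end carbons. C1 bears no hydrogen, and C7, C4 and C5 bear one hydrogen each. The other two ring atoms are saturated: C8, a methylene carbon bonded to C1, and an unlabelled methylene carbon that joins C8 to C5 and takes no part in the bond changes. H8 is one of the two hydrogens on C8.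

H8-C8 breaks and H8-C5 forms, so H8 leaves C8 for C5, the two end atoms of the five-carbon chain C8, C1, C7, C4, C5. Along that chain, C8-C1 rises to a double bond, C7-C4 rises to a double bond, C1-C7 drops to a single bond, and C4-C5 drops to a single bond.

The product, `[CH:4]1=[CH:7][C:1](c2ccncc2)=[CH:8]C[CH2:5]1`, has a new diene running C8, C1, C7, C4, with the pyridine ring now on one of its inner carbons. C8 now bears one hydrogen, and C5 is a new methylene carbon carrying the former H8.

Gas phase, electronic energies, barriers from the reactant at its lowest located minimum; the geometries come from B3LYP-D3(BJ)/def2-SVP. 45.4 kcal/mol at M06-2X/def2-TZVP, 45.1 kcal/mol at ωB97M-V/def2-TZVP: this step's barrier moves by -0.3 kcal/mol between the two. Eight of ten of the 502 steps of its class computed alike show a move between -0.4 kcal/mol and +1.0 kcal/mol, with a median of +0.2 kcal/mol: this step lies inside that span. Between M06-2X/def2-TZVP and ωB97M-V/def2-TZVP the class's median move is small, +0.2 kcal/mol: on a next step of this class computed alike it is the allowance that counts: 0.8 kcal/mol around the barrier at M06-2X/def2-TZVP with the median added, as in eight of ten or more of these steps. Held against this step: the sum, 45.6 kcal/mol, lies 0.5 kcal/mol from the barrier at ωB97M-V/def2-TZVP, 45.1 kcal/mol: inside the allowance.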